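Question: how does the step `[CH:6]#[N+:7][O-:5].O=C(Oc1ccccc1)[CH:9]=[CH2:1]>>O=C(Oc1ccccc1)[C@H:9]1[O:5][N:7]=[CH:6][CH2:1]1` proceed, which bonds change, and how high is its barrier?

The reacting atoms C1, C9, O5, N7 and C6 close a ring of five atoms. To name the molecules, partner A is `[CH:6]#[N+:7][O-:5]`, which bears O5, C6 and N7, and partner B is `[CH2:1]=[CH:9]C(=O)Oc1ccccc1`, which bears C1 and C9. Read from the drawn structures, C6-C1 forms and O5-C9 forms. C6-N7 drops to a double bond, and C1-C9 drops to a single bond. C9 carries the phenyl ester group, while C1 is a methylene end. C6 bears one hydrogen, and O5 holds the formal negative charge next to the positive N7.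

How long are the two new bonds at the saddle point? The optimised structure, with the ester carbonyl group s-cis to the reacting C1-C9 double bond, has lengths of 2.14 Å for C6-C1 and 2.46 Å for O5-C9 at the transition state. At the end of the path the ring shows C6-C1 measuring 1.50 Å at the product end of the path and O5-C9 measuring 1.46 Å.

How far has each bond come? Here bond orders are Wiberg bond orders in the IAO basis and charges are IAO charges, at B3LYP-D3(BJ)/def2-SVP. In these terms C6-C1 stands at 33% of its change in bond order at the transition state, and O5-C9 stands at 19% of its change in bond order. Which motion carries the system over the top? The saddle point has a single imaginary frequency of 412i cm-1, and C6-C1 makes up 81% of the stretching of the two forming bonds in the imaginary mode. As for the sequence, along the path C6-C1 changes before O5-C9. Does an intermediate lie between the two events? In the calculation the path has a single stage, and the transition state is early.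

Which partner gives electrons? Among the frontier orbitals, the gap from the HOMO of partner A to the LUMO of partner B at B3LYP-D3(BJ)/def2-SVP, 5.8 eV, is smaller than the gap from the HOMO of partner B to the LUMO of partner A at B3LYP-D3(BJ)/def2-SVP, 7.1 eV.

Now the energies: what follows is electronic energy at ωB97M-V/def2-TZVP on geometries from B3LYP-D3(BJ)/def2-SVP in the gas phase wherever nothing else is named, with each barrier counted from the complex of the two partners. What does it cost to bend each partner into shape? The analysis finds that the electronic distortion energy of partner A at B3LYP-D3(BJ)/def2-SVP in the gas phase, 15.7 kcal/mol, is larger than that of partner B, 4.1 kcal/mol. Against this cost stands an electronic interaction energy of -13.5 kcal/mol between the two distorted partners at the transition state at B3LYP-D3(BJ)/def2-SVP in the gas phase. The climb itself comes out as a 16.6 kcal/mol barrier in electronic energy above the complex of the two partners at ωB97M-V/def2-TZVP//B3LYP-D3(BJ)/def2-SVP in the gas phase. Where does the step end? The ring closure ends with a -40.4 kcal/mol reaction energy in electronic energy between the minima at the two ends of the path at ωB97M-V/def2-TZVP//B3LYP-D3(BJ)/def2-SVP in the gas phase.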